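I need two new bonds in `C[Si](C)(C)[C:6]1=[CH:2]C[CH:4]=[CH:7]1.FC(F)[CH:9]=[O:3]>>C[Si](C)(C)[C:6]1=[CH:7][C@H:4]2C[C@@H:2]1[C@@H:9](C(F)F)[O:3]2`: C2-C9 and C4-O3. No bond breaks outright. C9-O3 drops to a single bond. C2-C6 drops to a single bond. C7-C4 drops to a single bond. C6-C7 rises to a double bond. The step drawn here, read from left to right, is a hetero-Diels-Alder reaction of a diene with a heterodienophile.

I read the partners off the drawing. C2 and C4 are the two ends of the diene, and both belong to a five-membered ring. The trimethylsilyl group stands on C6. C9 carries the difluoromethyl group and is doubly bonded to O3.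

I take my geometries from B3LYP-D3(BJ)/def2-SVP: the saddle point and the minima on both sides were optimised there. At the saddle point the reacting atoms form a ring of six atoms, and the shape is endo. Every other level is a single point on those geometries. Two things are open. How high is the barrier? How far does that number differ from level to level?

Unless something else is named, barriers are counted from the separated molecules and given in electronic energy, in the gas phase, at B3LYP-D3(BJ)/def2-SVP. The calculation starts me off with a barrier of 6.0 kcal/mol at B3LYP-D3(BJ)/def2-SVP in the gas phase, in electronic energy, above the separated molecules. For the whole step I note a -20.5 kcal/mol reaction energy at B3LYP-D3(BJ)/def2-SVP in the gas phase, in electronic energy, between the separate, relaxed molecules of the two sides.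

Now I keep the basis set and take B3LYP/def2-SVP. What comes out? I get a barrier of 15.2 kcal/mol at B3LYP/def2-SVP//B3LYP-D3(BJ)/def2-SVP in the gas phase, in electronic energy, above the separated molecules. Beside it stands a -12.0 kcal/mol reaction energy at B3LYP/def2-SVP//B3LYP-D3(BJ)/def2-SVP in the gas phase, in electronic energy, between the separate, relaxed molecules of the two sides. From B3LYP-D3(BJ)/def2-SVP to B3LYP/def2-SVP//B3LYP-D3(BJ)/def2-SVP the barrier, counted from the separated molecules, rises by 9.2 kcal/mol; both barriers are in electronic energy in the gas phase.

Next I change the basis set and take B3LYP-D3(BJ)/def2-TZVP. Here I write down a barrier of 11.8 kcal/mol at B3LYP-D3(BJ)/def2-TZVP//B3LYP-D3(BJ)/def2-SVP in the gas phase, in electronic energy, above the separated molecules. Its partner is a -12.2 kcal/mol reaction energy at B3LYP-D3(BJ)/def2-TZVP//B3LYP-D3(BJ)/def2-SVP in the gas phase, in electronic energy, between the separate, relaxed molecules of the two sides. From B3LYP-D3(BJ)/def2-SVP to B3LYP-D3(BJ)/def2-TZVP//B3LYP-D3(BJ)/def2-SVP the barrier, counted from the separated molecules, rises by 5.8 kcal/mol; both barriers are in electronic energy in the gas phase.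

Back on the first basis set, what does PBE0-D3(BJ)/def2-SVP say? I find a barrier of 3.7 kcal/mol at PBE0-D3(BJ)/def2-SVP//B3LYP-D3(BJ)/def2-SVP in the gas phase, in electronic energy, above the separated molecules. With it goes a -28.7 kcal/mol reaction energy at PBE0-D3(BJ)/def2-SVP//B3LYP-D3(BJ)/def2-SVP in the gas phase, in electronic energy, between the separate, relaxed molecules of the two sides. From B3LYP-D3(BJ)/def2-SVP to PBE0-D3(BJ)/def2-SVP//B3LYP-D3(BJ)/def2-SVP the barrier, counted from the separated molecules, falls by 2.3 kcal/mol; both barriers are in electronic energy in the gas phase.

One level remains, ωB97X-D/def2-TZVP. I commit to a barrier of 14.1 kcal/mol at ωB97X-D/def2-TZVP//B3LYP-D3(BJ)/def2-SVP in the gas phase, in electronic energy, above the separated molecules. The step as a whole comes to a -17.9 kcal/mol reaction energy at ωB97X-D/def2-TZVP//B3LYP-D3(BJ)/def2-SVP in the gas phase, in electronic energy, between the separate, relaxed molecules of the two sides. From B3LYP-D3(BJ)/def2-SVP to ωB97X-D/def2-TZVP//B3LYP-D3(BJ)/def2-SVP the barrier, counted from the separated molecules, rises by 8.1 kcal/mol; both barriers are in electronic energy in the gas phase.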